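The forecaster could see the two drawn structures, the list of bonds that change, and the method to be used. It could see no energy, no length and no bond order. The reactant is `c1ccc(O/[CH:2]=[CH:6]/[CH2:7][O:8][CH:5]=[CH2:4])cc1` and the product is `c1ccc(O[C@H:2]([CH2:4][CH:5]=[O:8])[CH:6]=[CH2:7])cc1`.

What do the drawings alone say? O8 links the vinyl carbons C5 and C4 to the allyl carbons C7, C6 and C2, and the phenoxy group stands on C2. C4-C2 forms. O8-C7 breaks. C5-O8 rises to a double bond, so the product carries an aldehyde. C7-C6 rises to a double bond as well, which leaves a terminal vinyl group. C4-C5 drops to a single bond, and C6-C2 drops to a single bond. The reacting atoms form a ring of six atoms at the saddle point, and its shape is a chair.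

How high did the barrier look from there? The forecaster reasoned that the oxygen on C2 should feed electron density into the allyl part. It thought that this part would carry some positive character while the carbon-oxygen bond loosens. The barrier was therefore expected to lie somewhat below the usual value for an unsubstituted ether of this kind.

How long would the two bonds be? The forecaster pictured a partly dissociative saddle point, in which the new carbon-carbon bond would still be long and the carbon-oxygen bond would be stretched beyond a normal single bond. It reasoned that the substituent on C2 should delay bond formation slightly and should advance bond breaking slightly.

Where on the path would the saddle point lie? The forecaster argued that turning an enol ether into a carbonyl group should make the step clearly exergonic. It concluded that the transition state would therefore be early.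

Now to the calculation, beginning with geometry. The optimised saddle point has a single imaginary frequency of 400i cm-1, and it shows C4-C2 at 2.40 Å at the transition state. The forecast of 2.20 Å for C4-C2 was 0.20 Å too short.

The breaking bond is next. It starts with O8-C7 at 1.43 Å at the reactant end of the path, and the saddle point has O8-C7 at 2.01 Å at the transition state. On this distance, the forecast of 1.95 Å for O8-C7 was 0.06 Å too short, which counts as a hit.

What does the climb cost? A word on conventions comes in here: energies are given in free energy (low modes after Grimme, 1 M) at ωB97M-V/def2-TZVP//B3LYP-D3(BJ)/def2-SVP in the gas phase, unless something else is named, and a barrier is counted from the reactant at its lowest located minimum. The calculation finds a barrier in free energy (low modes after Grimme, 1 M) above the reactant at its lowest located minimum at ωB97M-V/def2-TZVP//B3LYP-D3(BJ)/def2-SVP in the gas phase that comes to 31.6 kcal/mol. The blind forecast of 27.0 kcal/mol for the barrier in free energy (low modes after Grimme, 1 M) above the reactant at its lowest located minimum at ωB97M-V/def2-TZVP//B3LYP-D3(BJ)/def2-SVP in the gas phase was 4.6 kcal/mol too low. The product side is reached with a -17.1 kcal/mol reaction energy in free energy (low modes after Grimme, 1 M) between the separate, relaxed molecules of the two sides at ωB97M-V/def2-TZVP//B3LYP-D3(BJ)/def2-SVP in the gas phase.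

How far have the bonds come at the top? For this question, the bond orders are of Wiberg's kind, in the IAO basis and the charges are IAO charges, at B3LYP-D3(BJ)/def2-SVP. In these terms C4-C2 has covered 29% of the way to its product bond order at the transition state, while O8-C7 has covered 62% of the way to its product bond order. For the pair, the two forming and breaking bonds have made 46% of their change in bond order on average. As to the place of the saddle point on the path, the blind forecast that the transition state would be early does not hold: the saddle point is central.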